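Start from the drawing: `Clc1ccc([C:5]#[N+:8][S-:6])cc1.c1coc([C:4]#[CH:3])n1>>Clc1ccc(-[c:5]2[n:8][s:6][cH:3][c:4]2-c2ncco2)cc1`. Which groups sit at the reacting atoms? Look at `[S-:6][N+:8]#[C:5]c1ccc(Cl)cc1` on the left. C5 carries a benzene ring with a chlorine atom opposite the point of attachment. You also see C5 triply bonded to N8, which bears a formal positive charge, and N8 singly bonded to S6, which bears a formal negative charge. Now take the partner, `[CH:3]#[C:4]c1ncco1`. C3 is the alkyne end and carries a hydrogen. C4 carries a five-membered ring with one oxygen and one nitrogen, attached through the ring carbon that stands between those two atoms. As drawn, from left to right, this step is a 1,3-dipolar cycloaddition of a nitrile sulfide to an alkyne.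

What do you find on the right? One molecule, `Clc1ccc(-[c:5]2[n:8][s:6][cH:3][c:4]2-c2ncco2)cc1`, with a new five-membered ring made up of C5, N8, S6, C3 and C4. Which bonds are new? Two of them: C5-C4 forms, joining the carbon with the chlorinated ring to the carbon with the oxygen-and-nitrogen ring, and S6-C3 forms, placing sulfur on the alkyne end that bears the hydrogen. What is gone? The triple bonds of both partners are gone: C5 stays joined to N8 and C4 stays joined to C3, each pair now by a bond of the new ring. The formal charges on N8 and S6 are gone as well.

All energies are electronic energies in the gas phase; reaction energies are differences between the separate, relaxed molecules of the two sides; only the level of the energy changes: the geometries are those of B3LYP-D3(BJ)/def2-SVP. At B3LYP-D3(BJ)/def2-SVP this step's reaction energy is -81.4 kcal/mol; at B3LYP-D3(BJ)/def2-TZVP it is -78.7 kcal/mol, a shift of +2.7 kcal/mol. For this class (396 counted steps), the shift has a median of +3.0 kcal/mol, eight of ten from +1.8 kcal/mol to +4.3 kcal/mol; this step is among those counted and lies inside that span. For a further step of this class, the estimate of the reaction energy at B3LYP-D3(BJ)/def2-TZVP is the value at B3LYP-D3(BJ)/def2-SVP plus 3.0 kcal/mol, usually to within 1.3 kcal/mol, that span's farthest reach from its median; the margin tells how well the one level can stand in for the other in this class, not how accurate either is. Worked on this step, -81.4 kcal/mol plus 3.0 kcal/mol makes -78.4 kcal/mol, where B3LYP-D3(BJ)/def2-TZVP gives -78.7 kcal/mol; the difference, 0.3 kcal/mol, is inside the margin.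

How often such an estimate holds was counted on some computed cases of the class; for further cases it may hold less often.

With the geometries unchanged, a better level, ωB97M-V/def2-TZVP, gives this step a reaction energy of -89.4 kcal/mol.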